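`O=C[C:9]#[N+:6][S-:4].CC[C:7]#[C:8]C(=O)OC`

A formyl group sits on C9, a methyl ester on C8 and an ethyl group on C7 in the reaction as drawn: `O=C[C:9]#[N+:6][S-:4].CC[C:7]#[C:8]C(=O)OC>>CC[c:7]1[s:4][n:6][c:9](C=O)[c:8]1C(=O)OC`. As drawn, from left to right, this step is a 1,3-dipolar cycloaddition of a nitrile sulfide to an alkyne.

What are the two molecules? The nitrile sulfide `O=C[C:9]#[N+:6][S-:4]` is a chain of three atoms, C9, N6 and S4 in that order, with a triple bond between C9 and N6. N6 carries a formal positive charge and S4 a formal negative charge. The formyl group on C9 is its one substituent. The alkyne `CC[C:7]#[C:8]C(=O)OC` has a triple bond between C7 and C8, and each of these carbons carries one group: the ethyl group on C7, the methyl ester on C8.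

Which atoms join? Two bonds form, both between an end of the chain and an end of the alkyne. C9-C8 forms between the formyl-bearing carbon and the ester-bearing carbon. S4-C7 forms between the negatively charged sulfur and the ethyl-bearing carbon. N6 gains no new partner and stays between C9 and S4.

What becomes of the triple bonds? C9-N6 and C8-C7 are each triple on the left of the arrow. On the right, each is a ring bond and no longer triple.

What is new in the product? `CCc1snc(C=O)c1C(=O)OC` holds a five-membered ring, and the formal charges are gone. Sulfur and nitrogen are neighbours in this ring, and the formyl group and the methyl ester stand on neighbouring ring carbons.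

On geometries from B3LYP-D3(BJ)/def2-SVP throughout: electronic energies in the gas phase, with barriers from the separated molecules.

This step's barrier reads 2.2 kcal/mol at B3LYP-D3(BJ)/def2-SVP and 5.4 kcal/mol at B3LYP-D3(BJ)/def2-TZVP, a move by +3.2 kcal/mol. The 298 steps of its class computed alike show +2.4 kcal/mol in the median for that change, eight of ten between +1.8 kcal/mol and +3.4 kcal/mol: this step lies inside that span. Add the class's median to a barrier at B3LYP-D3(BJ)/def2-SVP: in eight of ten or more of these steps the sum lay within 1.0 kcal/mol of the barrier at B3LYP-D3(BJ)/def2-TZVP; on a next step of the class allow for as much. Held against this step: the sum, 4.6 kcal/mol, lies 0.8 kcal/mol from the barrier at B3LYP-D3(BJ)/def2-TZVP, 5.4 kcal/mol: inside the allowance.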